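`CCC/[CH:1]=[CH:5]/[CH2:7][O:3][C:9]#[N:8]`

Six atoms make up the ring in which the bonds change: C1, C5, C7, O3, C9 and N8, in that order along the chain. All six belong to one molecule, `CCC/[CH:1]=[CH:5]/[CH2:7][O:3][C:9]#[N:8]`, an open-chain cyanate, and the step needs no second reagent.

Walk along the drawing from the left. A propyl group sits on C1, which also carries one hydrogen. C1 is double-bonded to C5, which carries one hydrogen as well. C5 is joined to C7, a methylene carbon, and the propyl group and C7 stand on opposite sides of that double bond. C7 holds O3, O3 holds C9, and C9 is triply bonded to N8, the end of the molecule. The cyano group therefore hangs on oxygen, and the oxygen hangs on the methylene end of the allyl part.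

In the one step drawn, N8-C1 forms and O3-C7 breaks. In the same step, C9-O3 rises to a double bond and C7-C5 rises to a double bond. C5-C1 drops to a single bond, and N8-C9 goes from a triple bond to a double bond.

The product is `CCC[C@H:1]([CH:5]=[CH2:7])[N:8]=[C:9]=[O:3]`, an isocyanate. The propyl group has stayed on C1, which now also holds its hydrogen, N8 and C5. Those four different groups make C1 a stereocentre, and the product is drawn as one of its two mirror forms. C5 and C7 have become a vinyl group on C1, with C7 as its methylene end. C9 stands between N8 and O3, and O3 is now the end atom of the isocyanate group. The nitrogen has thus arrived at the far end of the allyl part from where the oxygen started.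

For this reaction's class there is a card, counted over 46 reactions that we computed ourselves; as drawn, each is a [3,3]-sigmatropic rearrangement of an allylic cyanate or thiocyanate to an isocyanate or isothiocyanate, and each has a path that joins its two ends; all of them vary in the (E) group on the end carbon of the allyl part of the cyanate. A barrier counts from the minimum at the reactant end of the path; all energies are electronic, at ωB97M-V/def2-TZVP//B3LYP-D3(BJ)/def2-SVP in the gas phase. On the card the middle eight tenths of the barriers run from 13.1 kcal/mol to 19.0 kcal/mol, around a median of 18.0 kcal/mol. As an estimate for a member left out, the median of the others has a mean absolute error of 1.6 kcal/mol; for 76% of the members it lies within two kcal/mol. For this reaction the estimate, the median of the other members, is 18.0 kcal/mol. Calculated, the barrier is 17.6 kcal/mol. This barrier lies inside the span in which eight of ten of the card's barriers lie. At 0.4 kcal/mol too high, the estimate's miss is smaller than the card's mean error of 1.6 kcal/mol. At the saddle point, for N8-C1 the card's middle eight tenths run from 2.42 Å to 2.59 Å, the card's estimate is 2.49 Å, the calculated length 2.44 Å; for O3-C7 the card's middle eight tenths run from 2.03 Å to 2.10 Å, the card's estimate is 2.06 Å, the calculated length 2.04 Å. By how far its bonds have changed, this is an early transition state.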